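I begin with the drawing: `O=C[C@]12[C@@H]3CC[C@@H](C)[C@H]3C[C@]3([C:3]2C(C(C)C)=C[C@H]3C1)[C@@H](C#CC(C)(C)C)O.c1ccc(S([CH:1]=[CH2:9])(=O)=O)cc1>>c1ccc(cc1)S([CH:1][CH2:9][C@:3]12[C@@]3(C[C@H]4[C@@H](CC[C@H]4C)[C@@]1(C=O)C[C@@H]3C=C2C(C)C)[C@H](O)C#CC(C)(C)C)(=O)=O`. C3 carries no hydrogen and has three carbon neighbours. One is the ring alkene carbon with the isopropyl group. One is the quaternary carbon with the aldehyde. One is the quaternary carbon with the side chain that holds the alcohol and the alkyne. On the partner, C9 is the methylene end of the alkene and C1 carries the phenylsulfonyl group.

What must change? The bond C3-C9 forms. C9-C1 falls to a single bond. In the product the radical sits on C1. The step is an attack of a carbon radical on an alkene that bears an acceptor group.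

The forecaster reasoned that C3 would be a pyramidal bridgehead. It thought that the singly occupied orbital would lie nearly orthogonal to the neighbouring pi system. The forecaster concluded that this radical should be reactive and should reorganise only slightly. The sulfonyl group should lower the acceptor orbital of the alkene and stabilise the new radical. A strongly exothermic step would then mean an early transition state. The two quaternary neighbours should obstruct the approach, but the forecaster judged the outward-pointing orbital to be exposed. The forecaster assumed that lost soft motions between the partners would add to the free energy.

Now the transition state. I take the forming bond. The optimised structure shows C3-C9 at 2.32 Å in the transition state. The forecast of 2.33 Å for C3-C9 was 0.01 Å too long.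

The alkene bond of the partner comes next. I set three pictures side by side: C9-C1 measuring 1.32 Å at the reactant end, C9-C1 measuring 1.35 Å at the saddle point and C9-C1 measuring 1.48 Å at the path's end.

How high is the barrier? I need an energy now. Behind the geometries and energies stands the neural network potential OrbMol v2. The measure is gas-phase free energy (298 K and 1 atm, Grimme's treatment of low modes), from the partners' complex. The computation returns a barrier that comes to 6.2 kcal/mol. The blind guess of 7.0 kcal/mol for the barrier was 0.8 kcal/mol too high. The barrier counts from one conformer and arrangement of the partners, and a lower one is not ruled out.

Where does the step finish? I close with a reaction energy of -24.3 kcal/mol between the path's two minima. The potential imitates ωB97M-V/def2-TZVPD. Not drawn is a hydrogen bond at the start and at the transition state, from a hydroxyl hydrogen of the substrate to a sulfonyl oxygen of the phenyl vinyl sulfone.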